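Start with the drawn molecule, `C[B:5](C)[C@H:8]1[CH:9]=[CH:7][CH:1]=[C:4]1c1ccc(Br)cc1`. It holds a five-membered ring of carbon atoms. One ring carbon alone, C8, is saturated, and it carries the dimethylboryl group through B5 and also one hydrogen. Its two ring neighbours differ. C9 bears only hydrogen and is double-bonded to C7. C4 bears the bromophenyl group and is double-bonded to C1. C1 and C7 each carry one hydrogen and are joined to each other by a single bond, and that completes the diene.

Which bonds can change? Boron can move to either neighbour of C8, and on both paths B5-C8 breaks. The shift onto the substituted carbon is drawn as `C[B:5](C)[C@H:8]1[CH:9]=[CH:7][CH:1]=[C:4]1c1ccc(Br)cc1>>C[B:5](C)[C@@:4]1(c2ccc(Br)cc2)[CH:8]=[CH:9][CH:7]=[CH:1]1`. Here B5-C4 forms, C8-C9 and C1-C7 rise to double bonds, and C4-C1 and C7-C9 drop to single bonds. Its product, `CB(C)C1(c2ccc(Br)cc2)C=CC=C1`, has boron and the aryl group on one ring carbon. The shift away from the group is drawn as `C[B:5](C)[C@H:8]1[CH:9]=[CH:7][CH:1]=[C:4]1c1ccc(Br)cc1>>C[B:5](C)[C@@H:9]1[CH:8]=[C:4](c2ccc(Br)cc2)[CH:1]=[CH:7]1`. Here B5-C9 forms, C8-C4 and C7-C1 rise to double bonds, and C9-C7 and C1-C4 drop to single bonds. Its product, `CB(C)[C@H]1C=CC(c2ccc(Br)cc2)=C1`, keeps the aryl group on a doubly bonded carbon and has boron on a ring carbon bearing hydrogen.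

What might tell the two apart? From the structures alone, one would look at two things: the receiving carbon and the fate of the aryl conjugation. The forecaster reasoned that boron arriving at C9 would meet little resistance on a carbon bearing only hydrogen. The forecaster reasoned that boron arriving at C4 would be forced against the aryl ring, and that this shift would create a quaternary carbon carrying both groups. The aryl would have to twist out of the ring plane to make room at that saddle point. The forecaster argued that the new C8-C4 double bond would keep the bromophenyl group conjugated with the diene. It reasoned that boron on C4 would take the aryl out of conjugation. Both effects should point the same way. The forecaster expected that the shift away from the group would have the lower barrier, and it guessed a size for the gap.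

Energies are given in electronic energy at ωB97M-V/def2-TZVP//B3LYP-D3(BJ)/def2-SVP in the gas phase, unless something else is named, and a barrier is counted from the reactant at its lowest located minimum. On the two barriers, the blind forecast that the shift away from the group path would have the lower barrier holds: the barrier in electronic energy above the reactant at its lowest located minimum at ωB97M-V/def2-TZVP//B3LYP-D3(BJ)/def2-SVP in the gas phase on the shift onto the substituted carbon path, 7.5 kcal/mol, is higher than that on the shift away from the group path, 3.8 kcal/mol. The blind forecast of 3.5 kcal/mol for the gap by which the shift away from the group path would lie below the other, both barriers taken in electronic energy above the reactant at its lowest located minimum at ωB97M-V/def2-TZVP//B3LYP-D3(BJ)/def2-SVP in the gas phase, came out 0.2 kcal/mol too small, which counts as a hit.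

What is the verdict on the fork? In the calculation, the shift away from the group path is favoured over the shift onto the substituted carbon path, of the paths computed, and the barrier in electronic energy above the reactant at its lowest located minimum at ωB97M-V/def2-TZVP//B3LYP-D3(BJ)/def2-SVP in the gas phase of the shift onto the substituted carbon path lies 3.7 kcal/mol above that of the shift away from the group path.

Now the saddle points themselves. What has happened to the bonds at boron there? The bond orders are of Wiberg's kind, in the IAO basis, at B3LYP-D3(BJ)/def2-SVP. Take the shift away from the group: B5-C9 stands at 61% of its change in bond order at the transition state of the shift away from the group path, and B5-C8 stands at 52% of its change in bond order. For this saddle point, the two forming and breaking bonds have made 57% of their change in bond order on average. The other path has its own figures: B5-C4 stands at 70% of its change in bond order at the transition state of the shift onto the substituted carbon path, and B5-C8 stands at 62% of its change in bond order. For that saddle point, the two forming and breaking bonds have made 66% of their change in bond order on average.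

How do the two stand side by side? The mean share of their change in bond order that the two forming and breaking bonds have made at the transition state of the shift away from the group path, 57%, is smaller than that at the transition state of the shift onto the substituted carbon path, 66%. For the bond that breaks on both paths, the share of its change in bond order that B5-C8 has made at the transition state of the shift onto the substituted carbon path, 62%, is larger than that at the transition state of the shift away from the group path, 52%.

Where does each saddle point sit along its path? The transition state of the shift away from the group path is central, while the transition state of the shift onto the substituted carbon path is late.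

And the balance between making and breaking at boron? The synchronicity at the transition state of the shift away from the group path, 0.92, and that at the transition state of the shift onto the substituted carbon path, 0.94, are about the same.

What of the two sides of each reaction? The reaction energy in electronic energy between the separate, relaxed molecules of the two sides at ωB97M-V/def2-TZVP//B3LYP-D3(BJ)/def2-SVP in the gas phase on the shift onto the substituted carbon path, 5.8 kcal/mol, is higher than that on the shift away from the group path, 1.5 kcal/mol.

Last comes the pair of barriers at the geometry's own level: the barrier in electronic energy above the reactant at its lowest located minimum at B3LYP-D3(BJ)/def2-SVP in the gas phase on the shift onto the substituted carbon path, 9.7 kcal/mol, is higher than that on the shift away from the group path, 4.8 kcal/mol.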